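`Cc1c[cH:8][c:4]([N:3]([C:5](=[O:1])[c:2]2ncc3ncc(-c4ccc(C(F)(F)F)cc4)n3[cH:6]2)[CH3:7])nn1`

I start at the far end, at the trifluoromethyl group on a benzene ring. That ring hangs on the imidazole half of a fused ring pair. The pyrazine half of the pair holds C6 and C2. From C2 I step to C5, the carbonyl carbon, which carries O1. Then comes N3, which carries the methyl carbon C7 and also C4 of a pyridazine ring. In that ring C8 sits on one flank of C4 and a ring nitrogen on the other. The step is a turn about the bond from carbon to nitrogen of an N-aryl amide. My moving bond is C5-N3. Behind both geometries and energies stands OrbMol v2, which is a neural network potential.

A forecaster had seen the kind of step, the drawing and a short note on the start, and no number. It reasoned that the barrier came mainly from losing overlap between the lone pair on N3 and the carbonyl, and that this amide was weaker than a simple one, as the electron-poor pyridazine on C4 competed for that lone pair. The fused ring on the acyl side made the carbonyl a little more demanding, which partly offset this, yet its own conjugation with C5 also competed with nitrogen donation. The forecaster therefore put the barrier below that of a plain dialkyl amide. It read the start as C4 beside O1 and C7 beside the acyl ring, a form probably a little higher in energy than the one with the rings near each other. It weighed the contact between the C8 hydrogen and O1, lost at the saddle, against the relief of crowding between C7 and the acyl ring. At the saddle it pictured C5-N3 stretched, its partial double-bond character gone, with N3 pyramidalised.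

Now I turn to the calculation. Gas-phase electronic energy is meant, measured from the starting minimum. I find a saddle point 9.8 kcal/mol above the start. The path began from a single initial conformer. The guess for the barrier, 13.0 kcal/mol, turned out 3.2 kcal/mol too high. End minus start is -0.3 kcal/mol, too little to call one the lower. OrbMol v2 approximates ωB97M-V/def2-TZVPD.

I turn to the shape. In the first minimum C4 stands on the side of O1, and in the second minimum C7 does. The torsion O1-C5-N3-C7 reads 110° at the saddle, against about 155° in the first minimum and about 15° in the second minimum. The torsion angle O1-C5-N3-C4 is about -15° in the first minimum, -103° in the transition state and about -165° in the second minimum. At the saddle point C4 and C7 straddle the carbonyl plane and lean away from O1. At the transition state C5-N3 reads 1.43 Å; it is 1.37 Å in the first minimum and 1.37 Å in the second minimum. For the axis at the saddle point the forecast came to 1.44 Å, 0.01 Å too long. At the saddle point the sum of the three bond angles at N3 comes to about 350°; it is 359° in the first minimum and 360° in the second minimum. At the transition state C5-O1 is 1.20 Å; it is 1.22 Å in the first minimum and 1.22 Å in the second minimum. Then the neighbours join in. C4-N3 turns as well on the way. The tilt about C4-N3, counted from flat, reads about 10° at the saddle point, against about 15° in the first minimum and about 40° in the second minimum. A turn about C5-C2 comes with the motion. In the first minimum the departure from flat about C5-C2 is about 30°, at the saddle point about 5°, in the second minimum about 30°. Only one of the two ways over the top was computed.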